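Two bonds carry this step, and you can read them off the drawing, `CC(=O)OC[N+:8](=[CH2:7])[B-:2](F)(F)[CH2:6]/[CH:3]=[CH:1]/C>>CC(=O)OC[N:8]([CH2:7][C@H:1](C)[CH:3]=[CH2:6])[B:2](F)F`: C1-C7 forms and C6-B2 breaks. As drawn, from left to right, this step is a transfer of the allyl group from boron to the imine carbon within the adduct of an allylborane with an imine, over a ring of six, giving an aminoborane. What sits on the reacting atoms? C7 is the methylene end of the double bond to N8, and N8 carries the formal plus charge. B2 carries the formal minus charge and two fluorines, and it is bonded to both C6 and N8. C1 bears a methyl group, and N8 also bears the acetoxymethyl group. Walk round from C1 through C3, C6, B2 and N8 to C7, and you see that the new bond closes a ring of six. In the same step C3-C6 rises to a double bond, C1-C3 drops to a single bond and N8-C7 drops to a single bond. So what do you want to know? How long are the two key bonds at the saddle point, how far has each come, and how high is the barrier?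

The optimised transition state is a chair, with lengths of 2.17 Å for C1-C7 and 1.76 Å for C6-B2 at the transition state. For scale, the path offers C6-B2 at 1.64 Å at the reactant end of the path and C1-C7 at 1.55 Å at the product end of the path. How far has each bond come? Note first that by bond order is meant the Wiberg bond order in the IAO basis, by charge the IAO charge, at B3LYP-D3(BJ)/def2-SVP. C1-C7 has made 35% of its change in bond order at the transition state, and C6-B2 has made 24% of its change in bond order. The two forming and breaking bonds have made 29% of their change in bond order on average. Around the ring you find C3-C6 with a bond order of 1.25, C1-C3 with a bond order of 1.50 and N8-C7 with a bond order of 1.43. Where does that place the saddle point between reactant and product? The transition state is early.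

Now the energies, and here unless something else is named, barriers are counted from the minimum at the reactant end of the path and given in electronic energy, in the gas phase, at ωB97M-V/def2-TZVP//B3LYP-D3(BJ)/def2-SVP. How high is the climb? The calculation gives a 5.9 kcal/mol barrier at ωB97M-V/def2-TZVP//B3LYP-D3(BJ)/def2-SVP in the gas phase, in electronic energy, above the minimum at the reactant end of the path. And where does the step end? It ends with a -27.7 kcal/mol reaction energy at ωB97M-V/def2-TZVP//B3LYP-D3(BJ)/def2-SVP in the gas phase, in electronic energy, between the minima at the two ends of the path.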